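What can be read off the drawing before any number is needed? In `CC[N+:6](=[CH2:2])[O-:1].C[C:7](C)=[CH:4]C(F)(F)F>>CC[N:6]1[CH2:2][C@@H:4](C(F)(F)F)[C:7](C)(C)[O:1]1` the nitrone carries an ethyl group on N6, two hydrogens on C2 and its oxygen O1 on N6. On the alkene, C7 carries two methyl groups, while C4 carries one hydrogen and a trifluoromethyl group. In `C[C:7](C)=[CH:4]OC(F)(F)F` that group gives way to a trifluoromethoxy group, bonded to C4 through its oxygen. Everything else is identical. The change sits on C4 itself, an atom that gains a bond. In both reactions C2-C4 and O1-C7 form, C4-C7 and C2-N6 drop to single bonds, and a ring of five atoms closes.

What should such a swap do? The forecaster reasoned that the trifluoromethyl group would pull on C4 and make it more electrophilic, but probably mistook the site, since such a group mainly makes the far carbon, C7, more electrophilic. It reasoned that the oxygen lone pair of the trifluoromethoxy group would push density back into the double bond and blunt the pull of the fluorines. The forecaster concluded that this electronic difference would decide the matter. The forecaster expected the trifluoromethyl member to have the lower barrier, and it guessed a size for the gap.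

Unless something else is named, barriers are counted from the separated molecules and given in electronic energy, in the gas phase, at ωB97M-V/def2-TZVP//B3LYP-D3(BJ)/def2-SVP. On the two barriers, the blind forecast that the trifluoromethyl member would have the lower barrier holds: the barrier in electronic energy above the separated molecules at ωB97M-V/def2-TZVP//B3LYP-D3(BJ)/def2-SVP in the gas phase for the trifluoromethoxy member, 13.0 kcal/mol, is higher than that for the trifluoromethyl member, 8.6 kcal/mol. The blind forecast of 2.0 kcal/mol for the gap by which the trifluoromethyl member would lie below the other, both barriers taken in electronic energy above the separated molecules at ωB97M-V/def2-TZVP//B3LYP-D3(BJ)/def2-SVP in the gas phase, came out 2.4 kcal/mol too small. In the calculation, the barrier in electronic energy above the separated molecules at ωB97M-V/def2-TZVP//B3LYP-D3(BJ)/def2-SVP in the gas phase of the trifluoromethoxy member lies 4.4 kcal/mol above that of the trifluoromethyl member.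

What has to be known next is what each transition state looks like at the atom that was changed. The group sits on C4, and the new bond at that carbon is C2-C4. How long is it at each saddle point? C2-C4 at the transition state of the trifluoromethyl member, 2.19 Å, is longer than that bond at the transition state of the trifluoromethoxy member, 2.12 Å. The partner bond O1-C7 closes on the neighbouring carbon. What is its length? O1-C7 at the transition state of the trifluoromethoxy member, 2.16 Å, is longer than that bond at the transition state of the trifluoromethyl member, 2.08 Å.

Lengths alone leave open how far the bonding has come, and for that a scale is needed. By bond order is meant the Wiberg bond order in the IAO basis, at B3LYP-D3(BJ)/def2-SVP. On that scale, the mean share of their change in bond order that the two forming bonds have made at the transition state of the trifluoromethyl member, 38%, and that at the transition state of the trifluoromethoxy member, 38%, are about the same. How evenly is the work shared between the two new bonds? The synchronicity at the transition state of the trifluoromethoxy member, 0.90, is smaller than that at the transition state of the trifluoromethyl member, 0.98. Within the trifluoromethyl member, C2-C4 and O1-C7 are about equally far along at the transition state of the trifluoromethyl member. Where on the path do these saddle points stand? The transition state is early in both members.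

And where does the step end, once the ring is closed? The reaction energy in electronic energy between the separate, relaxed molecules of the two sides at ωB97M-V/def2-TZVP//B3LYP-D3(BJ)/def2-SVP in the gas phase for the trifluoromethoxy member, -35.1 kcal/mol, is higher than that for the trifluoromethyl member, -37.5 kcal/mol. A check on the method remains. The barrier in electronic energy above the separated molecules at B3LYP-D3(BJ)/def2-SVP in the gas phase for the trifluoromethoxy member, 7.9 kcal/mol, is higher than that for the trifluoromethyl member, 2.3 kcal/mol.

Does the barrier go along with the O1-C7 distance at the transition state?

In this pair the lower barrier in electronic energy above the separated molecules at ωB97M-V/def2-TZVP//B3LYP-D3(BJ)/def2-SVP in the gas phase goes with the shorter O1-C7 distance at the transition state.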